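`CC(=O)[CH:3]=[N+:9]=[N-:4].C[C:7]([N+](=O)[O-])=[CH2:2]`

Student: When the diazo ketone meets the nitroalkene, what happens to the bonds on the way to the ring, and where does the top of the hill lie?

Tutor: Start with the ring of atoms in which the bonds change. It has five members: C3, N9 and N4 come from `CC(=O)[CH:3]=[N+:9]=[N-:4]`, and C7 and C2 come from `C[C:7]([N+](=O)[O-])=[CH2:2]`. In the diazo compound C3 carries the acetyl group and a hydrogen, N9 is the middle nitrogen with the formal positive charge, and N4 is the terminal nitrogen with the formal negative charge. In the alkene C2 is the methylene end, while C7 carries the methyl group and the nitro group.

Now look at the product, `CC(=O)[C@@H:3]1[N:9]=[N:4][C@:7](C)([N+](=O)[O-])[CH2:2]1`. C3-C2 forms and N4-C7 forms, so the two ends of the diazo unit are tied to the two alkene carbons and a five-membered ring results. Inside that ring C3-N9 drops to a single bond and C2-C7 drops to a single bond. The formal charges on the two nitrogens are gone in the drawn product. The whole change is `CC(=O)[CH:3]=[N+:9]=[N-:4].C[C:7]([N+](=O)[O-])=[CH2:2]>>CC(=O)[C@@H:3]1[N:9]=[N:4][C@:7](C)([N+](=O)[O-])[CH2:2]1`.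

The structures leave several things open. How many stages does the path have? Where on it does the transition state stand? How long are the two new bonds there, and how high is the energy?

Two conventions before any number. On energies, energies are given in electronic energy at B3LYP-D3(BJ)/def2-SVP in the gas phase, unless something else is named, and a barrier is counted from the complex of the two partners. On the bonds, the bond orders are of Wiberg's kind, in the IAO basis and the charges are IAO charges.

As for the course of the path, the path has a single stage. So there is one summit to find, and the thing to watch there is the pair of contacts between the two molecules, carbon to carbon at one end and nitrogen to carbon at the other. The calculation locates it as follows: at 37% of the stretch of the path in which the bonds change the electronic energy at B3LYP-D3(BJ)/def2-SVP in the gas phase is 15.2 kcal/mol above the complex of the two partners, with C3-C2 at 2.11 Å (bond order 0.42), N4-C7 at 2.34 Å (0.24). On its position, judged by how far the bond changes have come, the transition state is early.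

How high is that summit as a barrier? For the geometry's own method the result is a barrier in electronic energy above the complex of the two partners at B3LYP-D3(BJ)/def2-SVP in the gas phase that comes to 15.2 kcal/mol. A single-point energy on the same geometries yields a barrier in electronic energy above the complex of the two partners at ωB97M-V/def2-TZVP//B3LYP-D3(BJ)/def2-SVP in the gas phase that comes to 17.4 kcal/mol.

You may also ask when each new bond gets to the midpoint of its own change. For the carbon-carbon contact, C3-C2 reaches half of its change at 41% of the stretch of the path in which the bonds change. For the nitrogen-carbon contact, N4-C7 reaches half of its change at 59% of that stretch.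

What remains is the product end of the path. Look once again at the same two contacts, now as ring bonds, and at where the energy stands relative to the complex: at 100% of the stretch of the path in which the bonds change the electronic energy at B3LYP-D3(BJ)/def2-SVP in the gas phase is 15.6 kcal/mol below the complex of the two partners, with C3-C2 at 1.56 Å (bond order 0.96), N4-C7 at 1.61 Å (0.87).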